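`C/[C:7](N)=[C:9](/C)C[C:2](=O)[OH:6]`

The bonds to be made and broken, C2-C9, C7-O6 and C2-O6, are those of this reaction: `C/[C:7](N)=[C:9](/C)C[C:2](=O)[OH:6]>>C[C:7](N)([OH:6])[C:9]1(C)C[C:2]1=O`. What changes in this step is this: a carbon-carbon bond forms, a carbon-oxygen bond forms, a carbon-oxygen bond breaks and a carbon-carbon double bond becomes a single bond; the class of this step holds steps that start from one molecule, taken from a public data set and computed anew, that share one pattern of such changes with it. The sorting looks at the changing bonds and at which of them share an atom, at nothing beyond in the molecule; the members hold up to 10 non-hydrogen atoms.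

The reactant is an open-chain carboxylic acid with an enamine unit in its chain. The carboxyl carbon C2 carries a carbonyl oxygen and the hydroxyl oxygen O6, and a methylene group links C2 to C9. C9 is one end of the double bond C7-C9 and bears a methyl group. C7, the other end, bears a methyl group and an amino group. In this step C2-O6 breaks, C7-O6 forms, C2-C9 forms, and C7-C9 drops to a single bond: O6 passes from C2 to C7 while C2 bonds to C9. At the saddle point C2, C9, C7 and O6 form a ring of four atoms. The product `C[C:7](N)([OH:6])[C:9]1(C)C[C:2]1=O` is a cyclopropanone, whose new ring of three carbons holds C2, C9 and the methylene carbon. C2 now bears the ring's carbonyl oxygen, C9 bears its methyl group and C7 as a substituent, and C7 bears methyl, amino and hydroxyl groups on one carbon.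

Gas phase, electronic energies, barriers from the minimum at the reactant end of the path; the geometries come from B3LYP-D3(BJ)/def2-SVP. -2.3 kcal/mol: by so much this step's barrier moves from M06-2X/def2-TZVP, 72.5 kcal/mol, to ωB97M-V/def2-TZVP, 70.2 kcal/mol. In its class, 125 steps computed alike, the same change comes to -2.7 kcal/mol in the median and to between -3.8 kcal/mol and -1.8 kcal/mol in eight of ten: this step lies inside that span. For a next step computed alike expect the barrier at ωB97M-V/def2-TZVP within 1.1 kcal/mol of its barrier at M06-2X/def2-TZVP plus the class's median: in the class itself that held for eight of ten or more of the steps. This step's own barriers, 72.5 kcal/mol at M06-2X/def2-TZVP and 70.2 kcal/mol at ωB97M-V/def2-TZVP, differ by 2.3 kcal/mol; the class's median added gives a sum of 69.8 kcal/mol, 0.4 kcal/mol away: within the allowance. This step is itself among the 125 steps counted.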